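A: Take the groups in `S(C[CH:9]=[CH2:3])c1n2c(C)nc(c2cnn1)C.C1CC([C:5]#[N+:7][O-:2])CCC1>>c1(SC[C@@H:9]2[O:2][N:7]=[C:5]([CH2:3]2)C2CCCCC2)nncc2n1c(C)nc2C`. On the alkene, C3 is a bare terminal methylene, and C9 carries the methylene that links it to sulfur. That sulfur stands on the fused ring system. On the other partner, C5 bears the cyclohexyl group, and N7 joins C5 to O2.

B: What kind of step is this?

A: The drawing shows a cycloaddition of a nitrile oxide to a terminal alkene.

B: Which bonds change?

A: C3-C5 and C9-O2 form, C3-C9 falls to a single bond, and C5-N7 falls from a triple to a double bond.

B: What would one expect of the saddle point from the structures?

A: The forecaster reasoned that this step should release much energy, and that its transition state should be early with both forming bonds long. It expected the carbon-carbon bond to be further advanced. The forecaster reasoned that the nitrile oxide carbon and the terminal alkene carbon should overlap well. It expected the oxygen to approach the more substituted carbon more slowly.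

B: And the barrier?

A: The forecaster judged the alkene essentially unactivated. It reasoned that dipolar contact and dispersion should bind the nitrile oxide to the fused ring system, and that part of this binding would be lost on reorganising. It expected this loss to raise the apparent barrier.

B: What supplies the geometries and energies?

A: The energies and coordinates were computed with OrbMol v2, a neural network potential. The potential approximates ωB97M-V with def2-TZVPD. A small network trained on similar steps at the potential's target DFT level corrected geometries and energies alike. Gas-phase electronic energy is meant, counted from the complex of both partners.

B: How long are the forming bonds at the transition state?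

A: The optimised structure has 2.12 Å for C3-C5 and 2.35 Å for C9-O2 at the saddle. The guess of 2.24 Å for C3-C5 came out 0.12 Å too long. The forecast of 2.40 Å for C9-O2 was 0.05 Å too long.

B: And in the product?

A: There the calculation finds a C3-C5 distance of 1.51 Å at the product end and C9-O2 measuring 1.44 Å at the path's end.

B: How far have the bonds changed at the transition state?

A: Wiberg bond orders and charges were computed with GFN2-xTB. The forming bonds carry a bond order of 0.28 for C3-C5 at the saddle and a bond order of 0.18 for C9-O2. Beside them stand a bond order of 1.68 for C3-C9, a bond order of 2.09 for C5-N7 and a bond order of 1.36 for N7-O2.

B: Which partner gives electrons?

A: The substrate has given up electron density at the transition state, and the cyclohexyl nitrile oxide has taken up electron density at the transition state.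

B: How high is the climb?

A: This step has an activation barrier of 20.8 kcal/mol. The blind guess of 17.0 kcal/mol for the barrier lay 3.8 kcal/mol too low. The start is one located arrangement of the partners, in one conformer, which need not be the lowest.

B: And where does the step finish?

A: The calculation gives an energy change of -41.6 kcal/mol from one end of the path to the other.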